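Notes to self on this step: `CO/[CH:1]=[CH:8]\[CH:2]=[CH2:7].FC(F)C[CH:6]=[O:9]>>CO[C@@H:1]1[CH:8]=[CH:2][CH2:7][O:9][C@@H:6]1CC(F)F`.

The forecaster reasoned that the methoxy group on C1 would make the diene electron rich and, mistakenly, that this group would concentrate nucleophilic character at C1; the nucleophilic end of such a diene is in fact the far carbon, C7. It reasoned that the difluoromethyl group would make C6 a better electrophile. On the mistaken premise about C1, the natural pairing would be C1 with C6, with O9 closing onto C7. The forecaster expected this mismatch between the two forming bonds to make the process strongly asynchronous. It expected C1-C6 to be well developed at the transition state, while C7-O9 would only be beginning to form. That should mean a tight C1-C6 contact and a C7-O9 distance well beyond it. The forecaster judged the transition state to be central overall because one bond would be advanced and the other just started. For the barrier, the forecaster reasoned that the carbonyl would be a modest dienophile and that bringing two molecules together would cost considerable entropy.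

Now the calculation, starting from the drawing. As drawn, from left to right, this step is a hetero-Diels-Alder reaction of a diene with a heterodienophile. Partner A is `[CH2:7]=[CH:2]/[CH:8]=[CH:1]\OC`, which bears C1, C2, C7 and C8, and partner B is `[O:9]=[CH:6]CC(F)F`, which bears C6 and O9. Reading the structures: C1-C6 forms, C7-O9 forms, C8-C2 rises to a double bond, and C1-C8, C2-C7 and C6-O9 each drop to a single bond. The reacting atoms form a ring of six atoms in the transition state, and the arrangement is exo.

Next, the shape of the path. The path runs in one stage. The transition state carries a single imaginary frequency of 568i cm-1. Looking at that mode, C1-C6 makes up 60% of the stretching of the two forming bonds in the imaginary mode, and C7-O9 makes up 40% of the stretching of the two forming bonds in the imaginary mode.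

Distances come next. The optimised structure has a C1-C6 distance of 2.09 Å at the transition state. The forecast of 2.05 Å for C1-C6 proved 0.04 Å too short, which counts as a hit. Turning to the carbon-oxygen bond, the structure shows a C7-O9 distance of 1.98 Å. The forecast of 2.65 Å for C7-O9 proved 0.67 Å too long. For reference, the path ends with a C1-C6 distance of 1.53 Å at the product end of the path and a C7-O9 distance of 1.41 Å.

Bond orders now, and a convention to keep in mind: by bond order is meant the Wiberg bond order in the IAO basis, by charge the IAO charge, at B3LYP-D3(BJ)/def2-SVP. Within partner A the transition state has a bond order of 1.47 for C8-C2 at the transition state, a bond order of 1.33 for C1-C8 and a bond order of 1.41 for C2-C7. The carbonyl of partner B has a bond order of 1.41 for C6-O9. What about the two new bonds? The bond order of C1-C6 at the transition state, 0.45, and that of C7-O9, 0.40, are about the same. C1-C6 has made 46% of its change in bond order at the transition state, and C7-O9 has made 41% of its change in bond order. The two forming bonds have made 44% of their change in bond order on average. The calculation also assigns a synchronicity of 0.94 at the transition state. The step is thus more synchronous than the strongly asynchronous process that the forecaster expected. The blind forecast that the transition state would be central holds: this is a central transition state.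

Which way does charge go between the partners? Partner A has given up 0.24 e of charge at the transition state, and partner B has taken up 0.24 e of charge at the transition state. On the orbitals, the gap from the HOMO of partner B to the LUMO of partner A at B3LYP-D3(BJ)/def2-SVP, 7.0 eV, is larger than the gap from the HOMO of partner A to the LUMO of partner B at B3LYP-D3(BJ)/def2-SVP, 4.3 eV.

Last come the energies. The level is PBE0-D3(BJ)/def2-TZVP//B3LYP-D3(BJ)/def2-SVP in the gas phase, the energies are given in free energy (harmonic, 1 M) and a barrier is counted from the separated molecules, unless something else is named. Splitting the electronic climb into its parts, the 31.9 kcal/mol of electronic energy to distort partner A, the 16.0 kcal/mol of electronic energy to distort partner B and the electronic interaction energy of -21.3 kcal/mol between them add up to the barrier of 26.6 kcal/mol in electronic energy above the separated molecules at B3LYP-D3(BJ)/def2-SVP in the gas phase. Of the two distortions, the electronic distortion energy of partner B at B3LYP-D3(BJ)/def2-SVP in the gas phase, 16.0 kcal/mol, is smaller than that of partner A, 31.9 kcal/mol. For the whole step, the calculation gives a reaction energy of -9.1 kcal/mol between the separate, relaxed molecules of the two sides, in free energy (harmonic, 1 M) at PBE0-D3(BJ)/def2-TZVP//B3LYP-D3(BJ)/def2-SVP in the gas phase. And the barrier itself: keeping the structures of the saddle point and of the minima on both sides as B3LYP-D3(BJ)/def2-SVP gave them, the barrier in free energy (harmonic, 1 M) above the separated molecules in the gas phase is 41.0 kcal/mol at B3LYP-D3(BJ)/def2-SVP, 44.6 kcal/mol at B3LYP-D3(BJ)/def2-TZVP, 46.0 kcal/mol at ωB97X-D/6-311+G(d,p), 44.7 kcal/mol at ωB97X-D/def2-SVP and 42.1 kcal/mol at PBE0-D3(BJ)/def2-TZVP. The blind forecast of 27.0 kcal/mol for the barrier in free energy (harmonic, 1 M) above the separated molecules at PBE0-D3(BJ)/def2-TZVP//B3LYP-D3(BJ)/def2-SVP in the gas phase proved 15.1 kcal/mol too low.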